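Two bonds have to be made in `O=[N+]([O-])c1cccc([N:9]=[N+:5]=[N-:7])c1.CC(=O)[C:1]#[CH:4]>>CC(=O)[c:1]1[n:9](-c2cccc([N+](=O)[O-])c2)[n:5][n:7][cH:4]1`: N9-C1 and N7-C4. Nothing has to be broken outright, and that is what I look for when I read a scheme like this. C1-C4 is drawn as the triple bond of `[CH:4]#[C:1]C(C)=O`, and N5-N7 belongs to the azide chain of `[N-:7]=[N+:5]=[N:9]c1cccc([N+](=O)[O-])c1`; both pairs of atoms stay joined and end up as bonds of the new ring. The product `CC(=O)[c:1]1[cH:4][n:7][n:5][n:9]1-c1cccc([N+](=O)[O-])c1` has a five-membered ring made of C1, C4, N7, N5 and N9, with the acetyl group on C1, the nitrophenyl group on N9 and a hydrogen on C4. The nitro group on the benzene ring is untouched in the drawing. As drawn, from left to right, this step is a 1,3-dipolar cycloaddition of an azide to an alkyne.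

A barrier in a paper always comes with the name of a level, and that name is what I read next. The saddle point and the minima on both sides were optimised at B3LYP-D3(BJ)/def2-SVP in gas phase, and each other level here is a single point on those structures. How far does the barrier of this one saddle point differ from level to level? Which way does each level shift it, and what number does each one end on? The baseline comes first. The level is B3LYP-D3(BJ)/def2-SVP in the gas phase, the energies are given in electronic energy and a barrier is counted from the separated molecules, unless something else is named.

Now the shifts, one level at a time. Changing only the basis set comes first: set against B3LYP-D3(BJ)/def2-SVP, B3LYP-D3(BJ)/6-31G(d)//B3LYP-D3(BJ)/def2-SVP lowers the barrier, counted from the separated molecules, by 1.6 kcal/mol; both barriers are in electronic energy in the gas phase. A new functional comes next, in two basis sets. For the first of them, set against B3LYP-D3(BJ)/def2-SVP, M06-2X/6-311+G(d,p)//B3LYP-D3(BJ)/def2-SVP raises the barrier, counted from the separated molecules, by 6.1 kcal/mol; both barriers are in electronic energy in the gas phase. For the second, set against B3LYP-D3(BJ)/def2-SVP, M06-2X/6-31G(d)//B3LYP-D3(BJ)/def2-SVP raises the barrier, counted from the separated molecules, by 4.4 kcal/mol; both barriers are in electronic energy in the gas phase. The last two levels share a basis set. In the first, set against B3LYP-D3(BJ)/def2-SVP, ωB97M-V/def2-TZVP//B3LYP-D3(BJ)/def2-SVP raises the barrier, counted from the separated molecules, by 6.3 kcal/mol; both barriers are in electronic energy in the gas phase. In the second, set against B3LYP-D3(BJ)/def2-SVP, ωB97X-D/def2-TZVP//B3LYP-D3(BJ)/def2-SVP raises the barrier, counted from the separated molecules, by 8.1 kcal/mol; both barriers are in electronic energy in the gas phase.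

What barrier, then, will a reader see beside each of these names? On the geometries optimised at B3LYP-D3(BJ)/def2-SVP, the saddle point's and those of the minima on both sides, the barrier in electronic energy above the separated molecules in the gas phase comes to 10.6 kcal/mol at B3LYP-D3(BJ)/def2-SVP, 9.0 kcal/mol at B3LYP-D3(BJ)/6-31G(d), 16.7 kcal/mol at M06-2X/6-311+G(d,p), 15.0 kcal/mol at M06-2X/6-31G(d), 16.9 kcal/mol at ωB97M-V/def2-TZVP and 18.7 kcal/mol at ωB97X-D/def2-TZVP.

The step ends at the product, and the last question is what the reaction energy comes to at these same levels. For the level of the optimisation the calculation gives a -73.3 kcal/mol reaction energy at B3LYP-D3(BJ)/def2-SVP in the gas phase, in electronic energy, between the separate, relaxed molecules of the two sides. Beside it stands a -75.1 kcal/mol reaction energy at B3LYP-D3(BJ)/6-31G(d)//B3LYP-D3(BJ)/def2-SVP in the gas phase, in electronic energy, between the separate, relaxed molecules of the two sides. The next level in the order brings a -72.4 kcal/mol reaction energy at M06-2X/6-311+G(d,p)//B3LYP-D3(BJ)/def2-SVP in the gas phase, in electronic energy, between the separate, relaxed molecules of the two sides. Its partner in the pair brings a -78.2 kcal/mol reaction energy at M06-2X/6-31G(d)//B3LYP-D3(BJ)/def2-SVP in the gas phase, in electronic energy, between the separate, relaxed molecules of the two sides. Then comes a -73.2 kcal/mol reaction energy at ωB97M-V/def2-TZVP//B3LYP-D3(BJ)/def2-SVP in the gas phase, in electronic energy, between the separate, relaxed molecules of the two sides. The order ends with a -71.8 kcal/mol reaction energy at ωB97X-D/def2-TZVP//B3LYP-D3(BJ)/def2-SVP in the gas phase, in electronic energy, between the separate, relaxed molecules of the two sides.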